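Look at this step with me, and keep your eye on both sides of the arrow: `CC(=O)Oc1cccc([C:6]#[N+:3][S-:7])c1.Br[C:9]#[CH:1]>>CC(=O)Oc1cccc(-[c:6]2[n:3][s:7][c:9](Br)[cH:1]2)c1`. The forecaster thought of the new ring straight away and judged that closing it should be strongly downhill.

What can you read off the drawing for yourself? The left-hand molecule carries a chain of carbon, nitrogen and sulfur on a benzene ring, and an ester group sits on that same ring. The right-hand molecule is a two-carbon alkyne with bromine on C9 and hydrogen on C1. Between the two sides, C6-C1 forms and S7-C9 forms. The product carries a five-membered ring.

The step drawn here, read from left to right, is a 1,3-dipolar cycloaddition of a nitrile sulfide to an alkyne. Partner A is `CC(=O)Oc1cccc([C:6]#[N+:3][S-:7])c1`, which bears N3, C6 and S7, and partner B is `[CH:1]#[C:9]Br`, which bears C1 and C9.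

Now follow the forecaster's thinking. The forecaster inferred an early transition state from that strongly downhill ring closure. How long would the two new bonds be at that point? The forecaster reasoned that C6-C1 would be the shorter contact since both of its atoms were small. The forecaster thought S7-C9 would stay long since sulfur was the much larger atom. And the barrier? The forecaster judged the nitrile sulfide a highly reactive dipole and the alkyne with its bromine a reasonably activated partner. The forecaster inferred its figure for the barrier from those two judgements.

Now open the calculation, and start at the top of the path. It locates a saddle point with a single imaginary frequency of 379i cm-1. Take the carbon-carbon contact there: the optimised structure has C6-C1 measuring 2.32 Å at the transition state. The forecast of 2.25 Å for C6-C1 came out 0.07 Å too short, which counts as a hit.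

What about the contact to sulfur? The saddle point has S7-C9 measuring 2.77 Å. The forecast of 2.50 Å for S7-C9 came out 0.27 Å too short. For comparison, the ring in the product has C6-C1 measuring 1.44 Å at the product end of the path and S7-C9 measuring 1.73 Å.

How far have the new bonds come? The charges are IAO charges and the bond orders are of Wiberg's kind, in the IAO basis, at B3LYP-D3(BJ)/def2-SVP. The saddle point carries a bond order of 0.22 for C6-C1 at the transition state and a bond order of 0.20 for S7-C9. On average the two forming bonds stand at 18% of their change in bond order. The blind forecast that the transition state would be early holds: this is an early transition state.

Now set the two new bonds side by side. The path has a synchronicity of 0.99 at the transition state. At the transition state, C6-C1 and S7-C9 are about equally far along. And the motion over the saddle point? C6-C1 makes up 69% of the stretching of the two forming bonds in the imaginary mode. Along the path the bonds change in one stage.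

Does charge pass between the partners on the way up? Partner A has given up 0.07 e of charge at the transition state. Look at the orbitals next to that: the gap from the HOMO of partner A to the LUMO of partner B at B3LYP-D3(BJ)/def2-SVP, 5.8 eV, is larger than the gap from the HOMO of partner B to the LUMO of partner A at B3LYP-D3(BJ)/def2-SVP, 5.4 eV.

Now for the energies. What follows is electronic energy at ωB97M-V/def2-TZVP on geometries from B3LYP-D3(BJ)/def2-SVP in the gas phase wherever nothing else is named, with each barrier counted from the separated molecules. Going from the two molecules to the ring, you get a reaction energy in electronic energy between the separate, relaxed molecules of the two sides at ωB97M-V/def2-TZVP//B3LYP-D3(BJ)/def2-SVP in the gas phase that comes to -90.4 kcal/mol.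

What does it cost to bend the partners into shape? The 11.8 kcal/mol of electronic energy to distort partner A, the 9.0 kcal/mol of electronic energy to distort partner B and the electronic interaction energy of -13.8 kcal/mol between them add up to the barrier of 7.0 kcal/mol in electronic energy above the separated molecules at B3LYP-D3(BJ)/def2-SVP in the gas phase.

How high is the barrier across the methods? On the geometries optimised at B3LYP-D3(BJ)/def2-SVP, the saddle point's and those of the minima on both sides, the barrier in electronic energy above the separated molecules in the gas phase comes to 7.0 kcal/mol at B3LYP-D3(BJ)/def2-SVP, 11.3 kcal/mol at M06-2X/6-31G(d), 13.0 kcal/mol at M06-2X/def2-TZVP, 6.8 kcal/mol at PBE0-D3(BJ)/def2-SVP and 11.1 kcal/mol at ωB97M-V/def2-TZVP. The blind forecast of 11.0 kcal/mol for the barrier in electronic energy above the separated molecules at ωB97M-V/def2-TZVP//B3LYP-D3(BJ)/def2-SVP in the gas phase came out 0.1 kcal/mol too low, which counts as a hit.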